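The bonds to be made and broken are read from the reaction as drawn: `COC(=O)[C:3](C#N)=[N+:2]=[N-:5].CC[C:7](C)=[S:9]>>CC[C@:7]1(C)[N:5]=[N:2][C@@:3](C#N)(C(=O)OC)[S:9]1`. The step drawn here, read from left to right, is a 1,3-dipolar cycloaddition of a diazo compound to a thiocarbonyl group.

C3-S9 and N5-C7 are the two new bonds on the product side, and no bond is gone altogether. The left side holds two molecules. The diazo compound is a methyl ester: C3 carries the cyano group and the ester group and is doubly bonded to N2, which is doubly bonded to N5, with a formal plus charge on N2 and a formal minus charge on N5. In the thiocarbonyl compound, C7 carries a methyl group and an ethyl group and is doubly bonded to S9. The right side holds one molecule, without formal charges, built around a ring of five atoms. C3-N2 drops to a single bond, and S9-C7 drops to a single bond. The ring runs through C3, N2, N5, C7 and S9. In it, C3 bears the cyano and ester groups, and C7 bears the methyl and ethyl groups. Both carbons are drawn as stereocentres with a defined configuration.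

Only the level of the energy changes: the geometries are those of B3LYP-D3(BJ)/def2-SVP; electronic energies in the gas phase are used throughout; a reaction energy is the difference between the separate, relaxed molecules of the two sides. This step's reaction energy reads -20.0 kcal/mol at M06-2X/def2-TZVP and -24.2 kcal/mol at ωB97M-V/def2-TZVP: the reaction energy shifts by -4.2 kcal/mol. For this class (71 counted steps), the median shift is -3.3 kcal/mol and eight of ten fall between -4.0 kcal/mol and -2.6 kcal/mol; this step, one of those counted, lies under that span. For a further step in this class, its reaction energy at M06-2X/def2-TZVP less 3.3 kcal/mol stands for the one at ωB97M-V/def2-TZVP; the margin is 0.7 kcal/mol (how far the span above reaches from its median); what the margin covers is the shift's spread among the counted steps, not the error of either level. This step by the rule: -20.0 kcal/mol less 3.3 kcal/mol comes to -23.3 kcal/mol; the value computed at ωB97M-V/def2-TZVP is -24.2 kcal/mol, a gap of 0.9 kcal/mol, outside the margin.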